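On seeing `COC(=O)C[c:2]1[n:6][n:4][cH:9][n:3][n:5]1.C[CH:1]=[CH2:7]>>COC(=O)C[C@:2]12[N:6]=[N:4][C@H:9]([N:3]=[N:5]1)[CH2:7][C@H:1]2C`, one thought comes at once: a ring of four nitrogens beside a plain alkene.

The step drawn here, read from left to right, is a Diels-Alder reaction of an azine with an alkene or allene.

Partner A is `COC(=O)C[c:2]1[n:6][n:4][cH:9][n:3][n:5]1`, which bears C2, N3, N4, N5, N6 and C9, and partner B is `[CH2:7]=[CH:1]C`, which bears C1 and C7. C2 bears the methylene that leads to the ester group, and C9 bears a hydrogen. C1 bears the methyl group, and C7 is the terminal carbon of the alkene. Two bonds form, C2-C1 and C9-C7, so a bicyclic product closes across the ring. In the drawn product C1-C7 drops to a single bond, and N5-N3 and N6-N4 rise to double bonds. The ring bonds C2-N5, C2-N6, N3-C9 and N4-C9 drop to single bonds.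

What should such a step cost? The forecaster reasoned that the four nitrogens would leave the ring of partner A short of electrons. The forecaster reasoned that partner B would pass electrons into that ring. The forecaster judged partner B to be a weakly activated alkene. The forecaster expected a barrier built from that weak activation and from the entropy cost of bringing two molecules into one.

What should the two new bonds look like? The forecaster reasoned that the open end C7 would make the stronger contact with C9. The other new bond would join two substituted atoms, and the forecaster argued that developing positive character at C1 should hold it back. The forecaster expected C9-C7 to be clearly shorter than C2-C1 at the transition state, and both should remain longer than a finished single bond. The forecaster inferred an early transition state from those long bonds and from ring nitrogens that would have moved only slightly toward their double bonds.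

How long are the two bonds at the saddle point? The optimised structure has a single imaginary frequency of 461i cm-1. It places a C9-C7 distance of 2.06 Å at the transition state. The forecast of 2.16 Å for C9-C7 came out 0.10 Å too long, which counts as a hit. Next comes a C2-C1 distance of 2.26 Å. The forecast of 2.42 Å for C2-C1 came out 0.16 Å too long. For scale, the path ends with a C2-C1 distance of 1.58 Å at the product end of the path and a C9-C7 distance of 1.55 Å.

How far has the bonding changed at that point? Here, the charges are IAO charges and the bond orders are of Wiberg's kind, in the IAO basis, at B3LYP-D3(BJ)/def2-SVP. The two forming bonds show a C2-C1 bond order of 0.31 at the transition state and a C9-C7 bond order of 0.42. C2-C1 has made 34% of its change in bond order, and C9-C7 has made 44% of its change in bond order. In the ring, the links between nitrogens show an N5-N3 bond order of 1.61 and an N6-N4 bond order of 1.59. At C2 the calculation has a C2-N5 bond order of 1.23 and a C2-N6 bond order of 1.24. At C9 it has an N3-C9 bond order of 1.21 and an N4-C9 bond order of 1.23. The alkene keeps a C1-C7 bond order of 1.49. On average the two forming bonds stand at 39% of their change in bond order. The blind forecast that the transition state would be early holds: the saddle point is early.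

How evenly do the two bonds share the motion? The pair has a synchronicity of 0.87 at the transition state. Of the stretching of the two forming bonds in the imaginary mode, C2-C1 makes up 39%.

Which way does charge travel? The separate molecules have the HOMO of partner B at -7.0 eV at B3LYP-D3(BJ)/def2-SVP and the LUMO of partner A at -3.1 eV at B3LYP-D3(BJ)/def2-SVP. On the other side stand the HOMO of partner A at -6.6 eV at B3LYP-D3(BJ)/def2-SVP and the LUMO of partner B at 0.4 eV at B3LYP-D3(BJ)/def2-SVP. Between the two pairings, the gap from the HOMO of partner A to the LUMO of partner B at B3LYP-D3(BJ)/def2-SVP, 7.1 eV, is larger than the gap from the HOMO of partner B to the LUMO of partner A at B3LYP-D3(BJ)/def2-SVP, 3.9 eV. At the saddle point, partner B has given up 0.16 e of charge at the transition state, and partner A has taken up 0.16 e of charge at the transition state. The ring end of C9-C7 shows C9 with a charge of 0.08 e at the reactant end of the path and C9 with a charge of 0.06 e at the transition state. The alkene end shows C7 with a charge of -0.31 e at the reactant end of the path and C7 with a charge of -0.27 e at the transition state.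

How high is the climb, and where does the path end? Here, unless the sentence names something else, read every energy as free energy (low modes after Grimme, 1 M) at ωB97M-V/def2-TZVP on geometries from B3LYP-D3(BJ)/def2-SVP in the gas phase and every barrier as measured from the separated molecules. The path has a single stage. Its end lies at a reaction energy of -10.1 kcal/mol at ωB97M-V/def2-TZVP//B3LYP-D3(BJ)/def2-SVP in the gas phase, in free energy (low modes after Grimme, 1 M), between the separate, relaxed molecules of the two sides. The climb to the saddle point comes to a barrier of 28.1 kcal/mol at ωB97M-V/def2-TZVP//B3LYP-D3(BJ)/def2-SVP in the gas phase, in free energy (low modes after Grimme, 1 M), above the separated molecules. The blind forecast of 27.0 kcal/mol for the barrier in free energy (low modes after Grimme, 1 M) above the separated molecules at ωB97M-V/def2-TZVP//B3LYP-D3(BJ)/def2-SVP in the gas phase came out 1.1 kcal/mol too low, which counts as a hit.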